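How far does the barrier of this step differ between two calculations on one set of geometries, and what is to be allowed for on a next step of its class? In `C=[C:7]=[C:8](C)/[N:6]=[CH:9]/C>>C=[C:7]1[C:8](C)=[N:6][CH:9]1C`, one methyl group sits on C8, another sits on C9 beside a single hydrogen, and C7 stands between C8 and a terminal methylene carbon. A carbon-carbon bond forms, a carbon-nitrogen single bond becomes a double bond, a carbon-carbon double bond becomes a single bond and a carbon-nitrogen double bond becomes a single bond: this step and the other members of its class, steps that start from one molecule, taken from a public data set and computed anew, share this pattern of bonds. In the steps of one class the same bonds change and the same ones share an atom; the members have at most 10 non-hydrogen atoms.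

The reactant is an open chain with two unsaturated units joined through nitrogen. The methylene carbon, C7 and C8 form an allene, and C7 is its middle carbon, with no hydrogen. N6 links C8 of the allene to C9, and the double bond from N6 to C9 is an imine. C7 and C9 share no bond in the reactant. C9-C7 forms, joining the imine carbon to the middle carbon of the allene. C8-C7 drops to a single bond, C8-N6 rises to a double bond and C9-N6 drops to a single bond. At the saddle point the reacting atoms form a ring of four atoms. The product is a four-membered ring with one nitrogen, in which C7 bears an exocyclic methylene group, C8 its methyl group, and C9, now a saturated carbon, its hydrogen and methyl group.

Counted from the minimum at the reactant end of the path: electronic energies, gas phase, geometries from B3LYP-D3(BJ)/def2-SVP throughout. This step's barrier is 32.4 kcal/mol at M06-2X/def2-TZVP and 30.4 kcal/mol at ωB97M-V/def2-TZVP: it moves by -2.0 kcal/mol. In its class, 289 steps computed alike, the same change comes to -2.1 kcal/mol in the median and to between -2.8 kcal/mol and -1.5 kcal/mol in eight of ten: this step lies inside that span. The rule to carry over to a next step of this class computed alike: barrier at M06-2X/def2-TZVP plus the class's median gives the barrier at ωB97M-V/def2-TZVP, within 0.7 kcal/mol for eight of ten or more of the steps counted. Two distances for this step: 2.0 kcal/mol between its barriers at M06-2X/def2-TZVP and at ωB97M-V/def2-TZVP as they stand, 0.1 kcal/mol once the median is added (30.3 kcal/mol): the latter is within the allowance. This step is one of the 289 steps counted.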